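Start with the groups on the diene, `F/[CH:3]=[CH:1]/[CH:6]=[CH2:9]`. It carries one fluorine, and that fluorine sits directly on a reacting atom: the end carbon C3, which also holds one hydrogen. The opposite end, C9, is an unsubstituted methylene end. The two inner carbons, C1 and C6, carry one hydrogen each. Across the double bond between C3 and C1, the fluorine and C6 are drawn on opposite sides.

The partner is nitrosomethane, `C[N:5]=[O:7]`. Its methyl group sits directly on the reacting nitrogen N5, and its oxygen O7 carries no group. That puts one substituent on each of two atoms that are about to meet: fluorine on the carbon, methyl on the nitrogen.

The two molecules join end to end. The new bond C3-N5 forms between the fluorine-bearing carbon and the nitrogen, and the new bond C9-O7 forms between the methylene end and the oxygen. Two bonds form, and none breaks outright. Within the diene, C1-C6 rises to a double bond, while C3-C1 and C6-C9 each drop to a single bond. In the partner, N5-O7 drops to a single bond. The path taken here is the endo approach, and at its transition state the reacting atoms form a ring of six atoms.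

The product is `C[N:5]1[C@H:3](F)[CH:1]=[CH:6][CH2:9][O:7]1`, a six-membered ring of four carbons, one nitrogen and one oxygen, with the nitrogen and oxygen as neighbours. The fluorine ends up on ring carbon C3, now a stereocentre drawn with one set configuration. The methyl group stays on the ring nitrogen N5, right beside C3, so the two substituents stand on adjacent ring atoms. C9 is now a ring methylene group beside the oxygen, and the alkene carbons C1 and C6 still carry one hydrogen each.

This reaction's class has a card, which rests on 34 reactions of our own computing; each is, as drawn, a hetero-Diels-Alder reaction of a diene with a heterodienophile, and has a path that joins its two ends; all of them are computed here along the path that takes the endo approach, form pairings other than those of a cyclopentadiene, a furan, butadiene, a 1-substituted open-chain diene or a 2-substituted open-chain diene with an aliphatic aldehyde, and have 7 to 9 non-hydrogen atoms in all. The level is ωB97M-V/def2-TZVP//B3LYP-D3(BJ)/def2-SVP in the gas phase, the energies are electronic, and a barrier counts from the separated molecules. Eight of ten barriers of the card lie between 11.8 kcal/mol and 19.4 kcal/mol; the median is 13.6 kcal/mol. Tried on its own members, each left out in turn, the median of the others misses the calculated barrier by 2.8 kcal/mol on the mean; 59% of these estimates lie within two kcal/mol. Made without this reaction, the estimate is 13.6 kcal/mol. The calculation gives a barrier of 11.6 kcal/mol. Against the card's middle eight tenths this barrier lies under the span's lower end. The estimate missed by 2.0 kcal/mol, too high; that is smaller than the card's mean error of 2.8 kcal/mol. At the saddle point, for C3-N5 the card's middle eight tenths run from 1.66 Å to 1.97 Å, the card's estimate is 1.93 Å, the calculated length 1.95 Å; for C9-O7 the card's middle eight tenths run from 2.06 Å to 2.64 Å, the card's estimate is 2.56 Å, the calculated length 2.62 Å. As judged by how far its bonds have changed, the saddle point is early.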